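The forecaster thought first of a four-centre exchange of sigma bonds between two closed-shell molecules. The two reactants are `[H]/N=[CH:6]/C` and `C=[CH:2][N:9](N)N`, and the products are `[H]/N=[C:6](/C)[N:9](N)N` and `C=[CH2:2]`. As drawn, C6 carries a methyl group, the imine nitrogen and H6. N9 carries two amino groups and is bonded to the vinyl carbon C2. Between reactants and products H6-C2 forms and C6-N9 forms, while C6-H6 breaks and N9-C2 breaks. The four reacting atoms make up a ring of four atoms at the transition state.

The forecaster reasoned that an exchange of this kind, with no metal and no acid to mediate it, should have poor orbital overlap and a very high barrier. It reasoned that some relief should come from the lone pair on N9, which could attack the imine carbon. The forecaster argued that the pi systems on both carbons could take part as well. The two amino groups were expected to make N9 a somewhat better nucleophile, and they were expected to weaken its bond to the vinyl carbon somewhat. The forecaster judged that handing a hydrogen between two unsaturated carbons at a tight angle would remain costly all the same. On the position of the transition state, the forecaster reasoned that the bonds made and broken are of the same kinds and that the driving force should be small, so it expected a central transition state. For the geometry, the forecaster pictured the hydrogen sitting between the two carbons with its old bond stretched. It expected the bridging nitrogen to show a partial bond to its new carbon, of the sort it thought usual for tight rings.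

The saddle point and the energies are the RGD1 data set's: electronic energies at B3LYP-D3/TZVP in the gas phase, each side as the set optimised it, each molecule on its own. The set assigned the saddle point to this reaction with a trained classifier and reports no path followed from it at a DFT level. Bond orders (Wiberg, IAO basis) and IAO charges are ours, at B3LYP-D3(BJ)/def2-SVP on the set's geometries.

The geometry of the ring comes before the energies. On the hydrogen side, the optimised saddle point has a C6-H6 distance of 1.65 Å at the transition state. For this bond, the forecast of 1.45 Å for C6-H6 is 0.20 Å shorter than the calculated value. The new bond of the same hydrogen appears as an H6-C2 distance of 1.23 Å. On the nitrogen side, the structure shows a C6-N9 distance of 1.83 Å. The forecast of 1.65 Å for C6-N9 is 0.18 Å shorter than the calculated value. The bond that the nitrogen gives up is found with an N9-C2 distance of 1.55 Å.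

Bond orders describe the same picture in another measure. For the two forming bonds, the bond order of H6-C2 at the transition state, 0.64, is larger than that of C6-N9, 0.51. For the two breaking bonds, the bond order of N9-C2 at the transition state, 0.85, is larger than that of C6-H6, 0.22. Expressed as shares of each bond's change between reactants and products, C6-H6 has made 76% of its change in bond order at the transition state, and H6-C2 has made 67% of its change in bond order. For the bonds of the nitrogen, C6-N9 has made 46% of its change in bond order, and N9-C2 has made 26% of its change in bond order. What can be said across the two pairs is this: H6-C2 is further along than C6-N9 at the transition state, and C6-H6 is further along than N9-C2 at the transition state. These statements compare numbers of one structure and say nothing about time. On average the four forming and breaking bonds stand at 54% of their change in bond order at the transition state. As to where the saddle point stands between the two sides, the blind forecast that the transition state would be central holds: the saddle point is central.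

The energies remain. The two sides of the reaction differ by a reaction energy of -6.9 kcal/mol. The back reaction has an 82.0 kcal/mol reverse barrier above the separate products. In the forward direction the calculation gives a 75.2 kcal/mol barrier above the separate reactants. Against that figure, the blind forecast of 85.0 kcal/mol for the barrier lies 9.8 kcal/mol over the calculated value.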